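`FC(F)(F)C=[C:2]=[O:8].C[C:1](F)=[C:9]=O`

C1 carries a methyl group and a fluorine atom and is the terminal carbon of one ketene, `C[C:1](F)=[C:9]=O`. Its neighbour C9 is the central carbon of that ketene and bears the carbonyl oxygen. In the other ketene, `[O:8]=[C:2]=CC(F)(F)F`, the central carbon C2 bears O8 and is joined to a carbon that carries the trifluoromethyl group. The two bonds that form are C1-C2 and C9-O8. C1-C9 drops to a single bond, as does C2-O8. The molecule drawn on the right, `C[C@@:1]1(F)[C:9](=O)[O:8]/[C:2]1=C\C(F)(F)F`, holds a four-membered ring. In it C1 keeps its methyl group and its fluorine atom, C9 keeps its exocyclic oxygen as a carbonyl group, O8 is the ring oxygen, and C2 has a double bond to the ring's outside, to the carbon that carries the trifluoromethyl group.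

The step drawn here, read from left to right, is a [2+2] cycloaddition of two ketenes to a 4-alkylidene beta-lactone (the diketene type).

The forecaster reasoned that the terminal carbon of a ketene would act as the nucleophilic end and the central carbon as the electrophilic end. The forecaster argued that the methyl group and the fluorine would enrich C1 (probably a mistake, since fluorine on balance withdraws electron density from the carbon that bears it), and that the trifluoromethyl group would make C2 strongly electrophilic. The attack of C1 on C2 was expected to be the natural opening event, with negative charge building on O8 and cationic character appearing at C9. Only after that charge separation should O8 swing over and close onto C9. One transition state was expected, on a path that would run in two recognisable stages. The forecaster judged that this transition state would be central. The forecaster reasoned that partners matched in polarity would keep the barrier down, and that the misalignment of the two orthogonal cumulenes would still have to be paid for.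

The discussion that follows stays with this single step and with what the calculated path contains. In what follows, the level is B3LYP-D3(BJ)/def2-SVP in the gas phase and the energies are given in electronic energy, unless something else is named; a barrier is counted from the complex of the two partners. In addition, the bond orders are of Wiberg's kind, in the IAO basis and the charges are IAO charges.

Two distances and their bond orders carry the account. C1-C2 joins the terminal carbon of one ketene to the central carbon of the other. C9-O8 joins the oxygen of one ketene to the central carbon of the other. Partway up the climb these two contacts can be set side by side. At 25% of the stretch of the path in which the bonds change the electronic energy at B3LYP-D3(BJ)/def2-SVP in the gas phase is 13.5 kcal/mol above the complex of the two partners, with C1-C2 at 1.92 Å (bond order 0.40), C9-O8 at 2.71 Å (0.07).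

Where on the path does the saddle point lie? The transition state comes at 32% of the stretch of the path in which the bonds change. For its place on the path, the blind forecast that the transition state would be central does not hold: judged by how far the bond changes have come, the transition state is early.

How high is that saddle point? The calculation finds a 14.3 kcal/mol barrier in electronic energy above the complex of the two partners at B3LYP-D3(BJ)/def2-SVP in the gas phase. Beside it stands a 14.4 kcal/mol barrier in electronic energy above the complex of the two partners at ωB97M-V/def2-TZVP//B3LYP-D3(BJ)/def2-SVP in the gas phase. As for the height, the blind forecast of 20.0 kcal/mol for the barrier in electronic energy above the complex of the two partners at B3LYP-D3(BJ)/def2-SVP in the gas phase was 5.7 kcal/mol too high.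

What do the same two contacts look like once the saddle point lies behind? At 75% of the stretch of the path in which the bonds change the electronic energy at B3LYP-D3(BJ)/def2-SVP in the gas phase is 2.8 kcal/mol below the complex of the two partners, with C1-C2 at 1.53 Å (bond order 0.89), C9-O8 at 1.82 Å (0.55). The point at 75% of that stretch is not the path's end: its energy stands 29.3 kcal/mol above the minimum at the product end of the path. The calculation gives a -32.1 kcal/mol reaction energy in electronic energy between the minima at the two ends of the path at B3LYP-D3(BJ)/def2-SVP in the gas phase.

Do the two new bonds form together or one after the other? C1-C2 reaches half of its change at 29% of the stretch of the path in which the bonds change, and C9-O8 reaches half of its change at 70% of that stretch. Concerning the sequence, the blind forecast that C1-C2 would change before C9-O8 along the path holds: along the path C9-O8 lags behind C1-C2. The forecast that the path would run in two stages does not hold: along the path the bonds change in one stage.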